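`C(c1c(F)cc(F)cc1)(N(c1c(Oc2cc(ccc2)C(F)(F)F)nn(C)[c:5]1)C[CH:4]=[CH2:1])=O`

The bonds to examine are C4-C5 and C1-C4, in the reaction `C(c1c(F)cc(F)cc1)(N(c1c(Oc2cc(ccc2)C(F)(F)F)nn(C)[c:5]1)C[CH:4]=[CH2:1])=O>>Fc1cc(F)c(cc1)C(N1c2[c:5]([C@H:4]([CH2:1])C1)n(nc2Oc1cccc(C(F)(F)F)c1)C)=O`. C4-C5 is the new bond, C1-C4 drops to a single bond, and no bond breaks as drawn. The step is an attack of an aryl radical on an allyl group that makes a five-membered ring. In the reactant, C5 is the ring carbon that bears the unpaired electron; it is bonded to the nitrogen carrying the methyl group and to the ring carbon carrying the amide nitrogen. That amide nitrogen holds a difluorobenzoyl group and the allyl group, in which C4 is the inner alkene carbon and C1 the terminal methylene. The remaining ring carbon carries an oxygen linked to a phenyl ring with a trifluoromethyl group. In the product, a new five-membered ring shares an edge with the original ring. The unpaired electron of the product sits on C1, a methylene carbon attached to the new ring. How close lie C4 and C5 at the saddle, and how does C1-C4 there compare with its length in the reactant and in the product? For the alkene link, the calculation yields C1-C4 at 1.32 Å at the path's start. The geometry then has C4-C5 of length 2.22 Å in the transition state and C1-C4 at 1.36 Å at the saddle point. The closed ring shows C4-C5 at 1.51 Å at the product end of the path and C1-C4 at 1.48 Å in the path's last minimum. How high is the barrier to this closure, and what reaction energy goes with it? For these energies, the scale is gas-phase electronic energy, from the minimum at the start of the path. Both geometries and energies were obtained with OrbMol v2, a neural network potential. The closure has a barrier of 5.2 kcal/mol. Its energy balance comes out as a reaction energy of -28.0 kcal/mol, between the minima at either end. A single initial conformer stands behind the barrier. The potential stands in for ωB97M-V in def2-TZVPD.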